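`CC[C:6]1=[CH:8][CH2:5][N:1]=[N:9][C@H:7]1c1ccccc1`

Start with what the two drawings settle. Each reactant is a six-membered ring of C5, N1, N9, C7, C6 and C8, with a phenyl group on C7, a double bond between N1 and N9 and another between C6 and C8. Two bonds break, C5-N1 and C7-N9, and N1 and N9 leave as a nitrogen molecule. C5-C8 rises to a double bond, C6-C7 rises to a double bond, N1-N9 rises to a triple bond, and C8-C6 drops to a single bond. One group differs between `CC[C:6]1=[CH:8][CH2:5][N:1]=[N:9][C@H:7]1c1ccccc1` and `Cl[C:6]1=[CH:8][CH2:5][N:1]=[N:9][C@@H:7]1c1ccccc1`: the group on C6, ethyl in the one and chloro in the other. That group stands on an atom that keeps all its neighbours in the step. C6 is bonded to C7, which gives up its bond to N9, and C8 stands between C6 and C5, which gives up its bond to N1.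

Does a group placed there touch the barrier at all, and in which direction? Does it reach the breaking bond beside it, C7-N9, or the one at the other end of the ring, C5-N1? The drawings leave both questions open. The height of the barrier has to be known before anything else. Energies are given in electronic energy at ωB97M-V/def2-TZVP//B3LYP-D3(BJ)/def2-SVP in the gas phase, unless something else is named, and a barrier is counted from the reactant at its lowest located minimum. Going from the ethyl member to the chloro member lowers the barrier in electronic energy above the reactant at its lowest located minimum at ωB97M-V/def2-TZVP//B3LYP-D3(BJ)/def2-SVP in the gas phase by 1.4 kcal/mol, from 12.1 kcal/mol to 10.7 kcal/mol.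

That number leaves the transition state itself still to be looked at. How long are C7-N9 and C5-N1 there? C7-N9 at the transition state of the ethyl member, 1.91 Å, is longer than C5-N1, 1.75 Å, and C7-N9 at the transition state of the chloro member, 1.92 Å, is longer than C5-N1, 1.70 Å. Lengths are one measure of the two breaking bonds, and the change in bond order is another. Bond orders are Wiberg bond orders in the IAO basis, at B3LYP-D3(BJ)/def2-SVP. Does anything separate the two members on these measures? The two members are about the same in the C7-N9 distance, the share of its change in bond order that C5-N1 has made and the share of its change in bond order that C7-N9 has made, all at the transition state. Which distance is left to compare? C5-N1 at the transition state of the chloro member, 1.70 Å, is shorter than that bond at the transition state of the ethyl member, 1.75 Å.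

Where on the path does the saddle point stand? The transition state is early in both members. And where does the step end, with the ring open and the nitrogen molecule gone? The reaction energy in electronic energy between the separate, relaxed molecules of the two sides at ωB97M-V/def2-TZVP//B3LYP-D3(BJ)/def2-SVP in the gas phase for the chloro member, -39.5 kcal/mol, is lower than that for the ethyl member, -36.5 kcal/mol. What has to be known last is how the two barriers look at the level of the geometries. The barrier in electronic energy above the reactant at its lowest located minimum at B3LYP-D3(BJ)/def2-SVP in the gas phase for the chloro member, 7.5 kcal/mol, is lower than that for the ethyl member, 9.2 kcal/mol.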